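Start with what you can read off the drawing of `C[C:9]([CH:2]=[CH2:8])=[C:4](C)C`. It is a chain of four reacting carbons, C4, C9, C2 and C8. C4 carries two methyl groups, C9 carries one methyl group, C2 has one hydrogen, and C8 is a plain methylene end. The product is `C[C:9]1=[CH:2][CH2:8][C:4]1(C)C`, a ring of four atoms.

Which bonds must change? The new bond C4-C8 forms and closes the ring. C9-C4 drops to a single bond, C9-C2 rises to a double bond, and C2-C8 drops to a single bond. The reacting atoms make a ring of four atoms at the transition state.

What would you expect from the structures alone? A forecaster who saw only the drawings reasoned that this is a pericyclic ring closure with one transition state, so the path should run in a single sweep. The forecaster argued that one methyl group on C4 would have to swing inward as C4 turns, and that this should add to the cost. It reasoned that the starting alkene would be well stabilised and that the small ring would be costly, so the closure should go up in energy. The forecaster concluded that the transition state should look like the product, with the ring largely closed. The forecaster expected the barrier to be the cost of opening the ring plus that energy difference.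

Now walk along the path with me. You need two conventions. For the energies: energies are given in electronic energy at B3LYP-D3(BJ)/def2-SVP in the gas phase, unless something else is named, and a barrier is counted from the minimum at the reactant end of the path. For the bonds: bond orders are Wiberg bond orders in the IAO basis.

Where do the two chain ends stand on the way up? Look at the gap between C4 and C8: at 24% of the stretch of the path in which the bonds change the electronic energy at B3LYP-D3(BJ)/def2-SVP in the gas phase is 29.7 kcal/mol above the minimum at the reactant end of the path, with C4-C8 at 2.56 Å (bond order 0.18).

Where does the top lie? The calculation gives this answer: the transition state comes at 59% of the stretch of the path in which the bonds change. On the position: the blind forecast that the transition state would be late does not hold: judged by how far the bond changes have come, the transition state is central.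

How high is the top? The calculation gives a barrier of 42.5 kcal/mol in electronic energy above the minimum at the reactant end of the path at B3LYP-D3(BJ)/def2-SVP in the gas phase. A second level on the same geometry gives a barrier of 43.7 kcal/mol in electronic energy above the minimum at the reactant end of the path at ωB97M-V/def2-TZVP//B3LYP-D3(BJ)/def2-SVP in the gas phase. On the height: the blind forecast of 45.0 kcal/mol for the barrier in electronic energy above the minimum at the reactant end of the path at B3LYP-D3(BJ)/def2-SVP in the gas phase came out 2.5 kcal/mol too high.

What does the ring look like beyond the top? Look at the same pair of atoms again: at 74% of the stretch of the path in which the bonds change the electronic energy at B3LYP-D3(BJ)/def2-SVP in the gas phase is 38.6 kcal/mol above the minimum at the reactant end of the path, with C4-C8 at 2.06 Å (bond order 0.74).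

And how many stages does the path have? On its shape: the blind forecast that the path would run in one stage holds: the path has a single stage.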